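`C[N:4]1[CH:5]=[C:8](Cc2ccccc2)[C:2](=O)[C:7]1=[O:6]`

On the left, N4 carries a methyl group, C8 carries a benzyl group, and C5 between them carries one hydrogen. C2 and C7 are neighbouring carbonyl carbons, with C7 bearing O6 and bonded to N4. The reaction as drawn is `C[N:4]1[CH:5]=[C:8](Cc2ccccc2)[C:2](=O)[C:7]1=[O:6]>>C/[N:4]=[CH:5]/[C:8](Cc1ccccc1)=[C:2]=O.[C-:7]#[O+:6]`.

The step drawn here, read from left to right, is a loss of carbon monoxide from a pyrrole-2,3-dione to an imidoylketene.

The reactant is one molecule, and its heterocycle has five ring atoms. The product side holds two molecules: an open-chain imidoylketene and carbon monoxide. Two bonds break, N4-C7 and C7-C2, and both end at C7. C7 leaves with O6 as carbon monoxide. C7-O6 rises to a triple bond, drawn with a formal negative charge on C7 and a formal positive charge on O6. No bond forms between atoms that were apart on the left. The ring opens, with N4 and C2 as the two ends that have each lost C7 as a partner. In the chain, N4-C5 rises to a double bond. N4 is now an imine nitrogen bearing its methyl group, and C5 is an imine carbon bearing its hydrogen. C8-C5 drops to a single bond. C2-C8 rises to a double bond. C2 is now the middle carbon of the ketene unit, double-bonded to C8 on one side and to its oxygen on the other. C8, the far end of that unit, is bonded to C5 and to the benzyl group.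

All energies are electronic energies in the gas phase; one set of geometries, optimised at B3LYP-D3(BJ)/def2-SVP, serves both levels; reaction energies are differences between the separate, relaxed molecules of the two sides. The reaction energy of this step is 39.0 kcal/mol at B3LYP-D3(BJ)/def2-SVP, 30.3 kcal/mol at ωB97M-V/def2-TZVP: the reaction energy shifts by -8.7 kcal/mol. Among the 226 steps counted for this class, the same change of level shifts the reaction energy by -10.5 kcal/mol in the median, by -11.2 kcal/mol to -9.6 kcal/mol in eight of ten; among those counted, this step lies over that span. For a further step of this class, take 10.5 kcal/mol off its reaction energy at B3LYP-D3(BJ)/def2-SVP to estimate the one at ωB97M-V/def2-TZVP; 0.9 kcal/mol is the margin, that span's farthest reach from its median; such a margin covers the move from one level to the other and says nothing of the error left at the second. This step by the rule: 39.0 kcal/mol less 10.5 kcal/mol comes to 28.5 kcal/mol; the calculation at ωB97M-V/def2-TZVP has 30.3 kcal/mol, a gap of 1.8 kcal/mol, outside the margin.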